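Bonds to track in `[OH+]=C([C:5](F)=[CH2:3])/[CH:6]=[CH:7]/c1ccccc1>>OC1=[CH:6][C@@H:7](c2ccccc2)[CH2:3][C+:5]1F`: C3-C7 forms, C3-C5 drops to a single bond, and C6-C7 drops to a single bond. The step drawn here, read from left to right, is a Nazarov cyclisation.

Reactant, for my own later reference: one cation, with the formal positive charge drawn on a protonated carbonyl oxygen. The carbon holding that oxygen has no label, so I'll call it the central carbon. It carries two arms, each a carbon-carbon double bond. In one arm, C5 is attached directly to the central carbon and bears a fluorine, and C3 is a bare methylene end with two hydrogens. In the other arm, C6 is attached directly to the central carbon and bears one hydrogen, and C7 bears one hydrogen and a phenyl group. That arm is drawn trans. Reading along the chain gives C3, C5, the central carbon, C6 and C7: five carbons, with C3 and C7 at the two ends, so joining those ends closes a ring. No bond inside the phenyl ring changes.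

Product: a five-membered carbocycle, closed by the new bond C3-C7. C3 is now a ring methylene, and C7 is a defined stereocentre bearing its hydrogen and the phenyl group. C5 keeps its fluorine and now bears the formal positive charge. The central carbon bears a neutral hydroxyl group, and the ring's one double bond joins it to C6.

Barriers from the reactant at its lowest located minimum, in electronic energy, in the gas phase, on geometries optimised at B3LYP-D3(BJ)/def2-SVP. From B3LYP/def2-SVP to B3LYP-D3(BJ)/def2-SVP this step's barrier goes from 28.2 kcal/mol to 26.3 kcal/mol: by -1.9 kcal/mol. For that change the class's median is -1.5 kcal/mol over 130 steps computed alike; eight of ten lie between -2.3 kcal/mol and -0.6 kcal/mol; this step lies inside that span. What to allow for on a next step of this class computed alike: 0.9 kcal/mol around the barrier at B3LYP/def2-SVP with the class's median added, as in eight of ten or more of these steps. For this step the sum is 26.7 kcal/mol and the barrier at B3LYP-D3(BJ)/def2-SVP 26.3 kcal/mol: 0.4 kcal/mol apart, within the allowance; without the median added the miss is 1.9 kcal/mol; this step is itself among the 130 steps counted.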